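What changes in this ring closure when the chloro group on the diene is swapped for a trifluoromethyl group?

Let us start with that one change. The two dienes are `[CH2:3]=[CH:5][C:9](=[CH2:8])Cl` and `[CH2:3]=[CH:5][C:9](=[CH2:8])C(F)(F)F`, and they differ in the group on C9 and in nothing else. The partner in both reactions is the aldehyde `O=CCc1cccnc1`. Written out with labels for the trifluoromethyl member, the reaction is `FC(F)(F)[C:9]([CH:5]=[CH2:3])=[CH2:8].c1cncc(C[CH:7]=[O:4])c1>>FC(F)(F)[C:9]1=[CH:5][CH2:3][C@H:7](Cc2cccnc2)[O:4][CH2:8]1`.

Read the labels along the drawing. The diene runs C3, C5, C9, C8, and the carbonyl group of the aldehyde is C7 and O4. Two bonds form, C3-C7 and C8-O4, and the product is a ring of six atoms with one oxygen in it. C7-O4 drops to a single bond, C3-C5 and C9-C8 each drop to a single bond, and C5-C9 rises to a double bond.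

Now, where does the group sit? C9 gains no new bond and loses none. It stands next to C8, the atom that takes on the new bond to O4. C3, at the other new bond, lies two bonds away from C9.

That leaves some open questions. Does the barrier change, and in which direction? What happens at C8-O4, right beside the group? What happens at C3-C7, further off? And where does the step end?

Unless something else is named, an energy here is an electronic energy at ωB97M-V/def2-TZVP on geometries from B3LYP-D3(BJ)/def2-SVP in the gas phase and a barrier is counted from the separated molecules. On the barrier itself, going from the chloro member to the trifluoromethyl member lowers the barrier in electronic energy above the separated molecules at ωB97M-V/def2-TZVP//B3LYP-D3(BJ)/def2-SVP in the gas phase by 3.2 kcal/mol, from 25.9 kcal/mol to 22.7 kcal/mol.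

Next, look at each member's transition state, where the reacting atoms form a ring of six atoms and the shape is exo in both. By bond order is meant the Wiberg bond order in the IAO basis, by charge the IAO charge, at B3LYP-D3(BJ)/def2-SVP. Begin at C8-O4, the new bond beside the group. Here C8-O4 at the transition state of the trifluoromethyl member, 1.99 Å, is shorter than that bond at the transition state of the chloro member, 2.03 Å. The atom C8 carries a charge as well, and the charge on C8 at the transition state of the chloro member, -0.14 e, is more negative than that at the transition state of the trifluoromethyl member, -0.11 e.

Next comes C3-C7, at the other end of the diene. The trifluoromethyl member has a C3-C7 distance of 2.08 Å at the transition state of the trifluoromethyl member, and the chloro member has a C3-C7 distance of 2.05 Å at the transition state of the chloro member.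

What about the other reacting atoms? On these, the two members are about the same in the charge on C3, the charge on C7 and the charge on O4, all at the transition state. And the position of the saddle point along the path? In the calculation, the transition state is central in both members.

Where does the step end? The two products are `FC(F)(F)C1=CC[C@H](Cc2cccnc2)OC1` and `ClC1=CC[C@@H](Cc2cccnc2)OC1`. For this pair, the reaction energy in electronic energy between the separate, relaxed molecules of the two sides at ωB97M-V/def2-TZVP//B3LYP-D3(BJ)/def2-SVP in the gas phase for the chloro member, -29.6 kcal/mol, is higher than that for the trifluoromethyl member, -31.4 kcal/mol.

As a last comparison, the barrier in electronic energy above the separated molecules at B3LYP-D3(BJ)/def2-SVP in the gas phase for the chloro member, 20.2 kcal/mol, is higher than that for the trifluoromethyl member, 17.2 kcal/mol.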